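Take the reaction as drawn, `[CH:9]#[N+:2][O-:1].CN(C)[C:3]#[N:4]>>CN(C)[c:3]1[o:1][n:2][cH:9][n:4]1`, and ask which bonds have to be made and which broken. The step drawn here, read from left to right, is a 1,3-dipolar cycloaddition of a nitrile oxide to a nitrile. Two bonds have to be made, C9-N4 and O1-C3. And what has to be broken? As drawn, no atom parts from its neighbour: the triple bonds C9-N2 and N4-C3 on the left are ring bonds on the right.

What are the two molecules? On one side you have `[CH:9]#[N+:2][O-:1]`, a nitrile oxide with just a hydrogen on C9. C9 is triply bonded to N2, N2 carries the formal positive charge, and O1, bonded to N2, carries the formal negative charge. The two ends of that chain, C9 and O1, are the atoms that take on the new bonds. On the other side you have `CN(C)[C:3]#[N:4]`, a nitrile. C3 is triply bonded to N4 and also carries a dimethylamino group, a nitrogen with two methyl groups on it. N4 has the triple bond and nothing else.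

Which end goes where? As drawn, C9 goes to N4 and O1 goes to C3, so the oxygen end of the nitrile oxide meets the carbon that carries the dimethylamino group. And N2? It stays between C9 and O1 and takes on no new partner. At the saddle point the reacting atoms O1, N2, C9, N4 and C3 form a ring of five atoms.

The product, `CN(C)[c:3]1[o:1][n:2][cH:9][n:4]1`, has a new ring of five atoms, closed by C9-N4 and O1-C3. The formal charges on N2 and O1 are gone. C9 now bears N2, N4 and its hydrogen, and C3 bears O1, N4 and the dimethylamino group.

Geometries from B3LYP-D3(BJ)/def2-SVP; on them electronic energies in the gas phase, barriers from the separated molecules. +3.1 kcal/mol: by so much this step's barrier moves from B3LYP-D3(BJ)/def2-SVP, 10.9 kcal/mol, to ωB97M-V/def2-TZVP, 14.0 kcal/mol. For that change the class's median is +3.8 kcal/mol over 63 steps computed alike; eight of ten lie between +3.1 kcal/mol and +4.5 kcal/mol; this step lies at the lower edge of that span. What to allow for on a next step of this class computed alike: 0.7 kcal/mol around the barrier at B3LYP-D3(BJ)/def2-SVP with the class's median added, as in eight of ten or more of these steps. This step's own sum, 14.7 kcal/mol, misses its barrier at ωB97M-V/def2-TZVP by 0.7 kcal/mol: within the allowance; without the median added the miss is 3.1 kcal/mol; this step is itself among the 63 steps counted.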